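Notes to self. Start at the reactant end, with the two partners as drawn and every bond still where the drawing has it: `CC(=O)[C:7]#[N+:2][N-:8]C.CC[C:9]#[C:1]C>>CC[c:9]1[c:7](C(C)=O)[n:2][n:8](C)[c:1]1C`. The step drawn here, read from left to right, is a 1,3-dipolar cycloaddition of a nitrile imine to an alkyne.

Take the left partner atom by atom: `CC(=O)[C:7]#[N+:2][N-:8]C`. C7 carries the acetyl group and is joined by a triple bond to N2. N2 carries the formal plus charge and is joined to N8. N8 carries the formal minus charge and a methyl group. The right partner is simpler: `CC[C:9]#[C:1]C`. C9 and C1 are the two ends of its triple bond; C9 carries the ethyl group and C1 a methyl group.

Now the drawn product: `CC[c:9]1[c:7](C(C)=O)[n:2][n:8](C)[c:1]1C`. Its ring runs C7, N2, N8, C1, C9 and back to C7, which makes five atoms. All the substituents stay put: acetyl on C7, methyl on N8, methyl on C1, ethyl on C9. The formal charges are gone. Two bonds form, C7-C9 and N8-C1, and no bond is drawn as broken. C7-N2 and C9-C1, both drawn triple in the partners, are ring bonds in the product.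

Conventions for the path, so I can trust these notes later. Unless the sentence names something else, read every energy as electronic energy at B3LYP-D3(BJ)/def2-SVP in the gas phase and every barrier as measured from the complex of the two partners. By bond order is meant the Wiberg bond order in the IAO basis.

Where on the way does the transition state lie? The transition state comes at 19% of the stretch of the path in which the bonds change. How high does it stand? The climb comes out as a barrier of 11.1 kcal/mol in electronic energy above the complex of the two partners at B3LYP-D3(BJ)/def2-SVP in the gas phase. Beside it stands a barrier of 13.1 kcal/mol in electronic energy above the complex of the two partners at ωB97M-V/def2-TZVP//B3LYP-D3(BJ)/def2-SVP in the gas phase. How far have the two forming bonds come by bond order at that point? The two forming bonds have made 15% of their change in bond order at the transition state, on average: by that measure (under 40% early, over 60% late) it is early; where it lies on the way, in per cent of the stretch, is another measure. The path runs in one stage.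

Next, the atoms to watch are C7 and C9, then N8 and C1. Where do these four atoms stand at the next point of the path? At 25% of the stretch of the path in which the bonds change, the electronic energy at B3LYP-D3(BJ)/def2-SVP in the gas phase is 10.6 kcal/mol above the complex of the two partners, with C7-C9 at 2.22 Å (bond order 0.30), N8-C1 at 2.47 Å (0.19).

Same labels again, with N2 as the ring atom that completes the count. Where have C7-C9 and N8-C1 got to at the far side of the stretch? At 99% of that stretch the energy is -76.6 kcal/mol, with C7-C9 at 1.46 Å (bond order 1.21), N8-C1 at 1.48 Å (1.13). At 99% of that stretch the path is not yet at its end: the energy there lies 26.7 kcal/mol above the minimum at the product end of the path. The step comes out with a reaction energy of -103.3 kcal/mol in electronic energy between the minima at the two ends of the path at B3LYP-D3(BJ)/def2-SVP in the gas phase.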